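What sits on and next to the reacting atoms? The step as drawn is `FC(F)(F)c1cccc([CH2:2][C:9][Cl:7])c1>>FC(F)(F)c1cccc(/[CH:2]=[CH:9]\[Cl:7])c1`. On the left, C9 carries the chlorine atom Cl7, and the neighbouring carbon C2 carries a benzene ring with a trifluoromethyl group meta to the side chain.

The step drawn here, read from left to right, is a 1,2-shift of hydrogen in a singlet carbene.

What is each molecule? The reactant `FC(F)(F)c1cccc([CH2:2][C:9][Cl:7])c1` is the carbene, with C9 as its carbene carbon, drawn with two bonds and no hydrogen. C2 is a methylene carbon, and H2 is one of its two hydrogens. The product `FC(F)(F)c1cccc(/C=C\Cl)c1` is an alkene with the ring at one end and chlorine at the other.

Which bonds change? H2-C9 is new on the product side. H2-C2 is gone from it. C2-C9, drawn single on the left, rises to a double bond on the right.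

What happens to the count of bonds at each carbon? C9 holds two bonds on the left and four on the right, with the double bond counted twice. C2 holds four on both sides: it gives up H2 and takes a second bond to C9 in its place.

How does the double bond stand? The product is drawn with the ring and Cl7 cis across C2-C9, and C2 and C9 each hold one hydrogen.

The geometries, the harmonic frequencies and the energies all come from one level, B3LYP-D3(BJ)/def2-SVP in the gas phase; both reaction energies are differences between the reactant and the product, each at its lowest located minimum, product side less reactant side; throughout this class one molecule becomes another. This step's reaction energy is -64.4 kcal/mol in electronic energy and -62.4 kcal/mol with zero-point energy: a correction of +2.0 kcal/mol. The correction is a change in zero-point energy, the energy that every vibration keeps even at absolute zero: no molecule is gained or lost here, so the correction reflects stiffer or softer vibrations, not more or fewer of them. Over 14,077 computed steps of every class in which one molecule becomes another (up to 26 non-hydrogen atoms), the median of the corrections is 0.0 kcal/mol and four in five fall between -0.9 kcal/mol and +1.8 kcal/mol; for a step whose class is not counted, that gives: the electronic reaction energy as it stands, margin 1.8 kcal/mol. For the 117 steps counted in this class alone the correction has a median of +1.6 kcal/mol and spans +0.8 kcal/mol to +2.0 kcal/mol in four cases of five; this step's own correction lies at the upper end of that range. With the class known, add 1.6 kcal/mol to a further step's electronic reaction energy to get the one with zero-point energy, with a margin of 0.8 kcal/mol (how far that range reaches from its median); the two margins come from how far the corrections scatter; the error of the level itself is in neither. Here the rule by the count of molecules leaves -64.4 kcal/mol as it stands, and the calculation gives -62.4 kcal/mol: a gap of 2.0 kcal/mol, outside that rule's margin of 1.8 kcal/mol. The class's rule yields -64.4 kcal/mol plus 1.6 kcal/mol, that is -62.8 kcal/mol, and leaves 0.4 kcal/mol to the computed -62.4 kcal/mol: inside the class's margin of 0.8 kcal/mol; of the two the class's rule lands nearer.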